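The forecaster could see the structures and the bonds that change, but no number of the calculation. The reaction as drawn is `COc1ccc([C@H]2COC[C@]3(C2)OCC[N@+:3]([CH2:6][CH:5]=[CH2:9])([O-:2])[C@H]3c2ccc(F)cc2)cc1>>c1(ccc([C@@H]2[N:3](CCO[C@]32COC[C@H](c2ccc(cc2)OC)C3)[O:2][CH2:9][CH:5]=[CH2:6])cc1)F`. The reaction is a [2,3]-sigmatropic shift of an N-allyl amine oxide. In the reactant, N3 belongs to a six-membered ring that also holds an oxygen atom. N3 carries a formal positive charge, and O2 on it carries a formal negative one. An allyl chain runs from N3 through C6 and C5 to the terminal alkene carbon C9. In the product, N3 is neutral and remains bonded to O2, and O2 is bonded to C9. C9-O2 forms and C6-N3 breaks. C9-C5 falls to a single bond, and C5-C6 rises to a double bond.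

The forecaster reasoned that neutralising the charge separation between nitrogen and oxygen would give a large driving force. It reasoned that in the gas phase the oxide oxygen would be very nucleophilic and the reactant would sit high in energy. Stretching the carbon-nitrogen bond should also release compression at the nitrogen. The forecaster thought that these factors would ease the step. The forecaster reasoned that the cyclic envelope would cost energy and that a real carbon-nitrogen bond would have to be substantially broken. The forecaster assumed that the aryl and spiro groups would have no direct conjugation with the allyl unit. The forecaster pictured the two partial bonds as fairly balanced at the transition state. It expected clear stretching of the breaking C6-N3 bond. The forming C9-O2 bond should remain somewhat long because the charged oxygen could begin bonding from a distance.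

Coordinates and energies stem from a neural network potential, OrbMol v2. Barriers count from the path's first minimum, in gas-phase electronic energy. The energy balance of the step is a -9.9 kcal/mol reaction energy between the path's two minima. For the step itself the calculation arrives at a barrier of 23.1 kcal/mol. The blind guess of 18.0 kcal/mol for the barrier lies 5.1 kcal/mol under the calculated value. A single starting conformer lies behind the barrier.

Now the geometry. GFN2-xTB gave the Wiberg bond orders. The three-carbon unit at the saddle point carries a bond order of 1.48 for C5-C6 in the transition structure and a bond order of 1.43 for C9-C5. The bond that breaks carries a bond order of 0.35 for C6-N3. In length, the optimised structures have C6-N3 measuring 1.51 Å at the path's reactant end against C6-N3 measuring 2.00 Å in the transition state. The forecast of 1.95 Å for C6-N3 is 0.05 Å shorter than the calculated value. The bond that forms carries a bond order of 0.43 for C9-O2. Its geometry shows C9-O2 of length 1.95 Å at the saddle point and C9-O2 measuring 1.42 Å at the product end of the path. The blind guess of 2.10 Å for C9-O2 at the saddle point is 0.15 Å longer than the calculated value. The potential mimics ωB97M-V with def2-TZVPD. One shift fitted to DFT on steps of this kind lowered the energy of the saddle point by three tenths of a kcal/mol.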